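The forecaster thought first of the two hydrogens on the saturated ring carbons of `CC(=O)N1[CH2:3][CH:7]=[C:6](c2cccc(F)c2)[CH2:9]1>>CC(=O)n1[cH:3][cH:7][c:6](-c2cccc(F)c2)[cH:9]1.[H][H]`: it expected them to leave in one event while the bond between them formed. The step drawn here, read from left to right, is a loss of dihydrogen from a five-membered ring (a 1,4-elimination across the ring).

Read from the drawing, the reactant is a five-membered ring closed through a nitrogen that carries an acetyl group. C3 and C9 flank this nitrogen, and each bears one of the departing hydrogens, H3 on C3 and H9 on C9. Between these two carbons lies the ring double bond joining C7 and C6, and C6 carries a fluorophenyl group. As drawn, H3-C3 and C9-H9 break and H3-H9 forms. The acetyl group stays on nitrogen in the product, the fluorophenyl group stays on C6, and the second product is dihydrogen.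

The forecaster reasoned that six electrons would move in a cyclic array, drawn from the two carbon-hydrogen bonds and the ring double bond. It judged that such a cyclic shift would be thermally allowed. The forecaster argued that two strong carbon-hydrogen bonds would have to break at once. It reasoned that the hydrogens would have to approach one another across a ring poorly shaped for that approach. The forecaster concluded that these two demands would set the height of the barrier. It also expected the nitrogen and the conjugation of the aryl group to take something off that height. The forecaster pictured a saddle point with both carbon-hydrogen bonds stretched to a like degree. It expected bond breaking and bond forming to have come equally far, and it judged that a central transition state would result.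

The calculation can now be taken in turn, geometry before energy. At C3, the optimised structure has H3-C3 measuring 1.11 Å at the reactant end of the path and H3-C3 measuring 1.53 Å at the transition state. The forecast of 1.44 Å for H3-C3 turned out 0.09 Å too short, which counts as a hit. At C9, the path shows C9-H9 measuring 1.11 Å at the reactant end of the path and C9-H9 measuring 1.49 Å at the transition state. The forecast of 1.46 Å for C9-H9 turned out 0.03 Å too short, which counts as a hit. Set side by side, C9-H9 at the transition state, 1.49 Å, is shorter than H3-C3, 1.53 Å. Between the two hydrogens, the path runs through H3-H9 measuring 1.09 Å at the transition state and ends with H3-H9 measuring 0.76 Å at the product end of the path.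

The next question is how far each bond has changed, and here by bond order is meant the Wiberg bond order in the IAO basis, by charge the IAO charge, at B3LYP-D3(BJ)/def2-SVP. The new bond between the hydrogens shows a bond order of 0.41 for H3-H9 at the transition state. For the two bonds to carbon, the bond order of H3-C3 at the transition state, 0.46, and that of C9-H9, 0.48, are about the same. Within the ring, the same structure has a bond order of 1.25 for C3-C7 at the transition state, a bond order of 1.20 for C6-C9 and a bond order of 1.55 for C7-C6. Expressed as progress, H3-C3 has covered 50% of the way to its product bond order, and C9-H9 has covered 48% of the way to its product bond order. For the forming bond, H3-H9 has covered 41% of the way to its product bond order. The three forming and breaking bonds have made 46% of their change in bond order on average, with a synchronicity of 0.94 at the transition state. The blind forecast that the transition state would be central holds: the transition state is central.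

H3-C3 and C9-H9 are about equally far along at the transition state. The path has a single stage, and along the path H3-C3 and C9-H9 change together. The hydrogens can also be followed through their charges, where the calculation assigns H3 with a charge of 0.13 e at the reactant end of the path and H3 with a charge of -0.01 e at the transition state. Its partner shows H9 with a charge of 0.14 e at the reactant end of the path and H9 with a charge of 0.00 e at the transition state.

Energies remain, and unless the sentence names something else, read every energy as electronic energy at M06-2X/def2-TZVP on geometries from B3LYP-D3(BJ)/def2-SVP in the gas phase and every barrier as measured from the reactant at its lowest located minimum. Between the two sides of the equation stands a 15.7 kcal/mol reaction energy in electronic energy between the separate, relaxed molecules of the two sides at M06-2X/def2-TZVP//B3LYP-D3(BJ)/def2-SVP in the gas phase. At B3LYP-D3(BJ)/def2-SVP, in electronic energy, the SMD (solvation model based on density) continuum model of acetonitrile in place of the gas phase moves the barrier, counted from the reactant at its lowest located minimum, by 0.6 kcal/mol: the two values count as about the same. At B3LYP-D3(BJ)/def2-SVP, in electronic energy, the SMD (solvation model based on density) continuum model of toluene in place of the gas phase moves the barrier, counted from the reactant at its lowest located minimum, by 0.5 kcal/mol: the two values count as about the same. Across the methods, the barrier in electronic energy above the reactant at its lowest located minimum in the gas phase, always with the saddle point and the minima on both sides as optimised at B3LYP-D3(BJ)/def2-SVP, comes to 58.1 kcal/mol at B3LYP-D3(BJ)/def2-SVP, 62.6 kcal/mol at B3LYP/6-31G(d), 57.8 kcal/mol at PBE0-D3(BJ)/def2-TZVP, 62.3 kcal/mol at ωB97X-D/def2-SVP and 62.2 kcal/mol at M06-2X/def2-TZVP. The blind forecast of 47.0 kcal/mol for the barrier in electronic energy above the reactant at its lowest located minimum at M06-2X/def2-TZVP//B3LYP-D3(BJ)/def2-SVP in the gas phase turned out 15.2 kcal/mol too low.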